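The reaction `CCC[C:3](=[S:1])[O:7][c:8]1ccccc1>>CCC[C:3]([S:1][c:8]1ccccc1)=[O:7]` calls for one bond to be made, C8-S1, and one to be broken, C8-O7. The step drawn here, read from left to right, is a 1,3 shift of an aryl group from oxygen to sulfur in O-aryl thiono compounds. The reactant is a thiono ester. Its central carbon C3 bears an unbranched propyl chain, a double bond to S1 and a single bond to O7. O7 carries the phenyl ring, attached through C8, and the ring has no other substituent. S1 is bonded to C3 alone. O7 and S1 are both neighbours of C3, so C8 travels between two atoms that are separated by one carbon. In the product, a thioester, the C3-S1 bond drops to a single bond and the O7-C3 bond rises to a double bond. S1 now bears C3 and C8, each by a single bond, and O7 is a carbonyl oxygen bonded to C3 alone. Both barriers are electronic energies in the gas phase, counted from the reactant at its lowest located minimum, on geometries from B3LYP-D3(BJ)/def2-SVP. 41.6 kcal/mol at B3LYP-D3(BJ)/def2-SVP, 43.4 kcal/mol at ωB97M-V/def2-TZVP: this step's barrier moves by +1.8 kcal/mol between the two. Of its class 253 steps are computed alike: for them that move has a median of +1.6 kcal/mol, and eight of ten lie between +1.0 kcal/mol and +2.2 kcal/mol: this step lies inside that span. Take the barrier at B3LYP-D3(BJ)/def2-SVP of a next step computed alike and add the median of its class; the barrier at ωB97M-V/def2-TZVP should lie within 0.6 kcal/mol of that: eight of ten or more of the counted steps lay inside. This step's own barriers, 41.6 kcal/mol at B3LYP-D3(BJ)/def2-SVP and 43.4 kcal/mol at ωB97M-V/def2-TZVP, differ by 1.8 kcal/mol; counting the median in, the sum is 43.2 kcal/mol, the distance 0.2 kcal/mol: within the allowance. This step does not belong to the 253 steps counted.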